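In `F[B:3](F)[CH2:4]/[CH:5]=[CH:2]/c1cccc(Cl)c1` the boron atom B3 carries two fluorine atoms and sits on the methylene carbon C4. C4 is joined to C5, C5 is doubly bonded to C2, and C2 carries a chlorophenyl ring. Drawn in full, the step is `F[B:3](F)[CH2:4]/[CH:5]=[CH:2]/c1cccc(Cl)c1>>F[B:3](F)[C@@H:2](c1cccc(Cl)c1)[CH:5]=[CH2:4]`.

The step drawn here, read from left to right, is a 1,3-borotropic shift of an allylboron compound.

B3-C2 forms and B3-C4 breaks, while C4-C5 rises to a double bond and C5-C2 drops to a single bond.

What might one foresee from these structures? The forecaster reasoned that the fluorine lone pairs would dampen the Lewis acidity of boron and so hold the barrier up. The aryl ring on C2 should stabilise positive charge developing there and so lower the barrier, with the chlorine expected to temper that effect. A secondary carbon bearing an aryl group should be a harder place for boron to arrive at. The forecaster reasoned that the alkene of the reactant would gain from conjugation with the ring. It judged that losing this conjugation would outweigh any gain at the carbon-boron bond. A terminal alkene should also be less stable than an internal one. The forecaster concluded that the step would be uphill.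

How high is the climb? Barriers are counted from the reactant at its lowest located minimum; unless something else is named they are given in electronic energy, in the gas phase, at ωB97M-V/def2-TZVP//B3LYP-D3(BJ)/def2-SVP. The calculation finds a barrier in electronic energy above the reactant at its lowest located minimum at ωB97M-V/def2-TZVP//B3LYP-D3(BJ)/def2-SVP in the gas phase that comes to 32.0 kcal/mol. The blind forecast of 16.0 kcal/mol for the barrier in electronic energy above the reactant at its lowest located minimum at ωB97M-V/def2-TZVP//B3LYP-D3(BJ)/def2-SVP in the gas phase was 16.0 kcal/mol too low.

What happens to that figure as the kind of energy changes? With zero-point energy included, the saddle point stands at a barrier in electronic energy with zero-point energy above the reactant at its lowest located minimum at ωB97M-V/def2-TZVP//B3LYP-D3(BJ)/def2-SVP in the gas phase that comes to 31.4 kcal/mol. Enthalpy brings a barrier in enthalpy above the reactant at its lowest located minimum at ωB97M-V/def2-TZVP//B3LYP-D3(BJ)/def2-SVP in the gas phase that comes to 30.7 kcal/mol. Harmonic free energy brings a barrier in free energy (harmonic, 1 atm) above the reactant at its lowest located minimum at ωB97M-V/def2-TZVP//B3LYP-D3(BJ)/def2-SVP in the gas phase that comes to 33.9 kcal/mol. On the molar standard state, the harmonic treatment has a barrier in free energy (harmonic, 1 M) above the reactant at its lowest located minimum at ωB97M-V/def2-TZVP//B3LYP-D3(BJ)/def2-SVP in the gas phase that comes to 33.9 kcal/mol.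

The treatment of low modes after Grimme gives each vibration an entropy between that of a harmonic oscillator and that of a free rotor, closer to the rotor the softer the vibration, while zero-point energy and enthalpy stay harmonic. This treatment yields a barrier in free energy (low modes after Grimme, 1 atm) above the reactant at its lowest located minimum at ωB97M-V/def2-TZVP//B3LYP-D3(BJ)/def2-SVP in the gas phase that comes to 32.8 kcal/mol. On the molar standard state, it yields a barrier in free energy (low modes after Grimme, 1 M) above the reactant at its lowest located minimum at ωB97M-V/def2-TZVP//B3LYP-D3(BJ)/def2-SVP in the gas phase that comes to 32.8 kcal/mol.

From where is the climb counted? So far the count has started from the reactant at its lowest located minimum. The minimum at the reactant end of the path is a starting point of its own, and from there the calculation has a barrier in electronic energy above the minimum at the reactant end of the path at ωB97M-V/def2-TZVP//B3LYP-D3(BJ)/def2-SVP in the gas phase that comes to 31.4 kcal/mol.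

Where does the step lead? The path has a reaction energy of 4.8 kcal/mol in electronic energy between the minima at the two ends of the path at ωB97M-V/def2-TZVP//B3LYP-D3(BJ)/def2-SVP in the gas phase. It also has a reaction energy of 6.3 kcal/mol in electronic energy between the minima at the two ends of the path at B3LYP-D3(BJ)/def2-SVP in the gas phase. The step shows a reaction energy of 5.4 kcal/mol in electronic energy between the separate, relaxed molecules of the two sides at ωB97M-V/def2-TZVP//B3LYP-D3(BJ)/def2-SVP in the gas phase. The blind forecast of 5.0 kcal/mol for the reaction energy in electronic energy between the separate, relaxed molecules of the two sides at ωB97M-V/def2-TZVP//B3LYP-D3(BJ)/def2-SVP in the gas phase was 0.4 kcal/mol too low, which counts as a hit.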